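`O=[C:1]=[CH:5]Cl.ClC=[C:8]=[O:6]`

Start with the bonds. C5-C8 forms. C1-O6 forms. These join two copies of the same molecule, `O=[C:1]=[CH:5]Cl` and `ClC=[C:8]=[O:6]`. In one of them C5-C1 drops to a single bond. In the other C8-O6 drops to a single bond. C1, C5, C8 and O6 are then linked in a cycle, so the product `O=[C:1]1[C@@H:5](Cl)/[C:8](=C\Cl)[O:6]1` holds a four-membered ring. One chlorine stands on C5, and the second chlorine sits on the double bond that leaves the ring at C8.

Now the climb. How high is it? Which kind of energy am I quoting? From which starting point do I count? I fix the convention before any number: barriers are counted from the separated molecules; unless something else is named they are given in electronic energy, in the gas phase, at ωB97M-V/def2-TZVP//B3LYP-D3(BJ)/def2-SVP.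

For the saddle point the calculation finds a 16.1 kcal/mol barrier in electronic energy above the separated molecules at ωB97M-V/def2-TZVP//B3LYP-D3(BJ)/def2-SVP in the gas phase. That is my reference entry. I go on kind by kind.

Zero-point energy comes next, and I get a 17.1 kcal/mol barrier in electronic energy with zero-point energy above the separated molecules at ωB97M-V/def2-TZVP//B3LYP-D3(BJ)/def2-SVP in the gas phase.

The enthalpy of activation is the difference in heat content between the saddle point and the starting point, thermal terms included. Computed here is a 16.5 kcal/mol barrier in enthalpy above the separated molecules at ωB97M-V/def2-TZVP//B3LYP-D3(BJ)/def2-SVP in the gas phase. On the shift itself, going from electronic energy to enthalpy at B3LYP-D3(BJ)/def2-SVP in the gas phase moves the barrier, counted from the separated molecules, by 0.4 kcal/mol, which counts as about the same.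

Then free energy. The same saddle point now carries a 29.3 kcal/mol barrier in free energy (harmonic, 1 atm) above the separated molecules at ωB97M-V/def2-TZVP//B3LYP-D3(BJ)/def2-SVP in the gas phase. As a shift, going from electronic energy to free energy (harmonic, 1 atm) at B3LYP-D3(BJ)/def2-SVP in the gas phase raises the barrier, counted from the separated molecules, by 13.2 kcal/mol.

What does the treatment of the low modes do? With it I find a 29.8 kcal/mol barrier in free energy (low modes after Grimme, 1 atm) above the separated molecules at ωB97M-V/def2-TZVP//B3LYP-D3(BJ)/def2-SVP in the gas phase.

What does the standard state do? I switch it and keep the harmonic treatment, which leaves a 27.4 kcal/mol barrier in free energy (harmonic, 1 M) above the separated molecules at ωB97M-V/def2-TZVP//B3LYP-D3(BJ)/def2-SVP in the gas phase. For this standard state, going from electronic energy to free energy (harmonic, 1 M) at B3LYP-D3(BJ)/def2-SVP in the gas phase raises the barrier, counted from the separated molecules, by 11.3 kcal/mol.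

One saddle point, several entries so far. I keep each with its own name.

Now the starting point of the count. Where else can I begin? The optimised complex gives a 19.0 kcal/mol barrier in electronic energy above the complex of the two partners at ωB97M-V/def2-TZVP//B3LYP-D3(BJ)/def2-SVP in the gas phase. In free energy the same zero yields a 22.8 kcal/mol barrier in free energy (harmonic, 1 M) above the complex of the two partners at ωB97M-V/def2-TZVP//B3LYP-D3(BJ)/def2-SVP in the gas phase.

How far apart do the two zeros lie on the level of the geometry? There, counted from the complex of the two partners the barrier in electronic energy at B3LYP-D3(BJ)/def2-SVP in the gas phase is 4.9 kcal/mol higher than counted from the separated molecules. Keep basis-set superposition in mind: with a double-zeta basis, partners that sit close use each other's basis functions, so the complex and the saddle point both come out a few kcal/mol too low relative to the separated molecules.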